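How high is the barrier for this step? We turn to the drawing.

`[RhH2+:8]<-1<-2(<-[P:6](C)(CC[P:4]1(C)C)C)(<-[OH:5]C)<-[CH2:1]=[CH:2]2Cc1c(C(=O)OC)[n+]([O-])c2c(cc(c(c2)C)C)[n+]1[O-:7]>>[RhH+:8]<-1([C@@H:2](Cc2c([n+](c3cc(c(C)cc3[n+]2[O-:7])C)[O-])C(=O)OC)[CH3:1])(<-[OH:5]C)<-[P:6](C)(C)CC[P:4]1(C)C`

An arrow marks a ligand atom that lends electrons to the metal, and neighbouring carbons with arrows are held side-on as one unit. What happens here is an insertion of an alkene into one rhodium-hydrogen bond of a cationic dihydride. At the start Rh8 bears bis(dimethylphosphino)ethane and methanol. On Rh8 we also count H8, another hydrogen, and the alkene carbons C1 and C2, held side-on. From C2 a methylene runs to a quinoxaline ring whose nitrogens each bear an oxide oxygen, O7 among them, with a methyl ester on the ring carbon beside the methylene and methyl groups on the benzene part. H5 sits on the methanol oxygen. The system carries a single positive charge in all, and no counterion was included. Both energies and geometries were produced by the neural network potential OrbMol v2.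

A blind forecast came first, and it saw the kind of step, the drawing and a short note on the start, and no number. The forecaster reasoned that the cationic rhodium centre was electron-poor and held the terminal alkene fairly weakly, while the strongly donating chelating diphosphine made H8 quite hydridic. With H8 already aligned with the alkene, little reorganisation seemed needed, and the transfer to C1 looked easy. Hydrogen on terminal C1 left the metal on internal C2, a secondary alkyl more crowded than a primary one, yet a reasonably good partner given the ester and the acceptor ring. The methanol was taken for a spectator, and O7 was thought likely to lean towards Rh8 or meet H5, filling the vacated site and helping the end of the step more than its saddle point. The forecaster therefore looked for a low barrier and a clearly downhill step, as a carbon-hydrogen bond and a metal-carbon bond replaced a metal-hydrogen bond and a weak side-on hold, with the unsaturation limiting the gain. An early saddle point completed the picture, with Rh8-H8 stretched only modestly.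

Now we open the calculation. OrbMol v2 approximates ωB97M-V/def2-TZVPD, and a small network trained at this level on similar steps corrected the electronic energies. The electronic energies hold no zero-point energy, while a hydrogen moves in this step. The scale is gas-phase electronic energy, from the starting minimum. The path takes a climb of 3.4 kcal/mol to the saddle point and 6.1 kcal/mol for the reverse step. One initial conformer lies behind the barrier. One arrangement of the ligands was computed. The guess for the barrier, 7.0 kcal/mol, was 3.6 kcal/mol too high. The end lies 2.7 kcal/mol below the start. The guess for end minus start, -12.0 kcal/mol, came out 9.3 kcal/mol too low.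

We follow the bonds on the board. At the start the alkene is already lined up with the bond from Rh8 to H8. C1-H8 forms while Rh8-H8 and Rh8-C1 turn into an agostic contact. Rh8-H8 is 1.58 Å at the start, 1.61 Å in the transition structure and 1.85 Å at the end. For Rh8-H8 at the saddle the guess was 1.66 Å, 0.05 Å too long. The angle C2-Rh8-H8 runs from about 100° through about 85° at the saddle to 70°. At the start Rh8-C1 is 2.25 Å, at the transition state 2.23 Å, at the end 2.32 Å. C1-H8 is 1.18 Å at the end. No length is given for C1-H8 in the transition structure, where the method is less certain. The drawing leaves it out, but at the end H8 and C1 are still held by Rh8, an agostic contact. We turn to the carbon framework. C2-C1 is 1.38 Å at the start, 1.42 Å at the saddle point and 1.50 Å at the end. At the transition state Rh8-C2 is 2.16 Å, at the end 2.07 Å. We finish with the chelate and the methanol. At the start Rh8-P6 is 2.37 Å, at the saddle point 2.33 Å, at the end 2.23 Å. Rh8-P4 measures 2.29 Å at the transition state, against 2.25 Å at the start and 2.35 Å at the end. H5···O7 keeps the value 1.6 Å from start to end.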